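Student: When someone quotes the barrier of this cycloaddition, which number do they mean?

Tutor: Start with the drawn structures. The diene `[CH2:7]=[CH:3]/[CH:2]=[CH:9]/Cl` carries a chlorine on C9, while its other end, C7, is a plain methylene end. The alkene `N#C/[CH:8]=[CH:1]\C#N` bears one cyano group on C8 and one on C1, on the same side of the double bond. C7-C8 forms and C9-C1 forms, so a six-membered carbon ring closes. C7-C3, C2-C9 and C8-C1 each drop to a single bond, and C3-C2 rises to a double bond. The saddle point treated here is the exo one, with the reacting atoms in a ring of six.

The forecaster reasoned that the two cyano groups should make the alkene a good partner for the diene. It thought that the chlorine would hamper the diene only slightly, and that chlorine and the exo arrangement would push the barrier somewhat upward. For the reaction energy, the forecaster argued that trading two pi bonds for two sigma bonds should release much energy, and it expected the substituents to trim that release slightly.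

Now a convention is needed: energies are given in electronic energy at ωB97M-V/def2-TZVP//B3LYP-D3(BJ)/def2-SVP in the gas phase, unless something else is named, and a barrier is counted from the separated molecules. On that footing the calculation finds a barrier in electronic energy above the separated molecules at ωB97M-V/def2-TZVP//B3LYP-D3(BJ)/def2-SVP in the gas phase that comes to 18.4 kcal/mol. The blind forecast of 17.0 kcal/mol for the barrier in electronic energy above the separated molecules at ωB97M-V/def2-TZVP//B3LYP-D3(BJ)/def2-SVP in the gas phase lies 1.4 kcal/mol under the calculated value and counts as a hit. The product side comes out with a -48.7 kcal/mol reaction energy in electronic energy between the separate, relaxed molecules of the two sides at ωB97M-V/def2-TZVP//B3LYP-D3(BJ)/def2-SVP in the gas phase. As to that quantity, the blind forecast of -38.0 kcal/mol for the reaction energy in electronic energy between the separate, relaxed molecules of the two sides at ωB97M-V/def2-TZVP//B3LYP-D3(BJ)/def2-SVP in the gas phase lies 10.7 kcal/mol over the calculated value.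

Next, walk through the kinds of energy for the same saddle point. Going from electronic energy to electronic energy with zero-point energy at B3LYP-D3(BJ)/def2-SVP in the gas phase raises the barrier, counted from the separated molecules, by 1.8 kcal/mol. Going from electronic energy to enthalpy at B3LYP-D3(BJ)/def2-SVP in the gas phase moves the barrier, counted from the separated molecules, by 1.0 kcal/mol, which counts as about the same. With the free energy, going from electronic energy to free energy (harmonic, 1 atm) at B3LYP-D3(BJ)/def2-SVP in the gas phase raises the barrier, counted from the separated molecules, by 14.6 kcal/mol. Treating the low modes differently leads to a barrier in free energy (low modes after Grimme, 1 atm) above the separated molecules at ωB97M-V/def2-TZVP//B3LYP-D3(BJ)/def2-SVP in the gas phase that comes to 33.5 kcal/mol. The standard state of a free energy for dissolved species fixes the reference concentration of each species at one mole per litre, in place of the pressure of one atmosphere used for a gas. With that reference the computed value is a barrier in free energy (low modes after Grimme, 1 M) above the separated molecules at ωB97M-V/def2-TZVP//B3LYP-D3(BJ)/def2-SVP in the gas phase that comes to 31.6 kcal/mol.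

Finally, keep the geometries and change the level of theory. With the saddle point and the minima on both sides kept as optimised at B3LYP-D3(BJ)/def2-SVP, the barrier in electronic energy above the separated molecules in the gas phase comes to 12.2 kcal/mol at B3LYP-D3(BJ)/def2-SVP, 17.3 kcal/mol at M06-2X/def2-TZVP, 18.1 kcal/mol at ωB97X-D/6-311+G(d,p), 16.8 kcal/mol at ωB97X-D/def2-SVP and 18.4 kcal/mol at ωB97M-V/def2-TZVP. Taking one of them by itself, set against B3LYP-D3(BJ)/def2-SVP, M06-2X/def2-TZVP//B3LYP-D3(BJ)/def2-SVP raises the barrier, counted from the separated molecules, by 5.1 kcal/mol, both in electronic energy in the gas phase.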